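`Br[c:5]1o[cH:9][cH:6][cH:7]1.COC(OC)[CH:2]=[O:8]`

What stays the same in both reactions? The partner `COC([CH:2]=[O:8])OC` stays, with its aldehyde carbon C2 and its oxygen O8. The five-membered ring with one oxygen stays too, its carbons running C5, C7, C6, C9 and closing through that oxygen. The bond changes as drawn stay as well, and I write them out once. C5-C2 forms. C9-O8 forms. C2-O8 drops to a single bond. C5-C7 and C6-C9 drop to single bonds. C7-C6 rises to a double bond.

I write out the bromo reaction: `Br[c:5]1o[cH:9][cH:6][cH:7]1.COC(OC)[CH:2]=[O:8]>>COC(OC)[C@@H:2]1[C@@:5]2(Br)O[C@H:9]([CH:6]=[CH:7]2)[O:8]1`. Now the ethyl reaction: `CC[c:5]1o[cH:9][cH:6][cH:7]1.COC(OC)[CH:2]=[O:8]>>CC[C@:5]12O[C@H:9]([CH:6]=[CH:7]1)[O:8][C@@H:2]2C(OC)OC`.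

One thing differs: the group on C5. Bromo in one member, ethyl in the other. C5 gains a bond in this step, so the change sits directly on a reacting atom. C9 carries a hydrogen in both.

I have three questions. What does the swap do to the barrier? Does C5-C2, on the changed carbon, look different at the transition state? And what about C9-O8, at the other ring carbon?

The barrier comes first, and for that I need an energy convention. Unless something else is named, barriers are counted from the separated molecules and given in electronic energy, in the gas phase, at ωB97M-V/def2-TZVP//B3LYP-D3(BJ)/def2-SVP. From the ethyl member to the bromo member the barrier in electronic energy above the separated molecules at ωB97M-V/def2-TZVP//B3LYP-D3(BJ)/def2-SVP in the gas phase goes up by 1.3 kcal/mol, from 19.9 kcal/mol to 21.2 kcal/mol.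

Now I go to the transition states. By bond order is meant the Wiberg bond order in the IAO basis, at B3LYP-D3(BJ)/def2-SVP. In the bromo member the reacting atoms form a ring of six atoms, endo, with dimethoxymethyl as the reference group. In the ethyl member they form a ring of six atoms, endo, with the same reference group.

C5-C2 stands on the changed carbon. I take that bond now, then C9-O8, then how evenly the two change. How long is each, and how far has each come? The two members are about the same in the C5-C2 distance, the C9-O8 distance, the mean share of their change in bond order that the two forming bonds have made and the synchronicity, all at the transition state.

Where on the path do these saddle points sit? The transition state is central in both members.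

Which new bond has come further in the ethyl member? At the transition state of the ethyl member, C5-C2 is further along than C9-O8.

Next I look at where the step ends. Each product has a new ring closed through C2 and O8, with the group still on C5. For these two ends, the reaction energy in electronic energy between the separate, relaxed molecules of the two sides at ωB97M-V/def2-TZVP//B3LYP-D3(BJ)/def2-SVP in the gas phase for the ethyl member, -3.1 kcal/mol, and that for the bromo member, -2.1 kcal/mol, are about the same.

One look remains, at the barriers on the level that gave the geometries. The barrier in electronic energy above the separated molecules at B3LYP-D3(BJ)/def2-SVP in the gas phase for the bromo member, 19.9 kcal/mol, is higher than that for the ethyl member, 18.2 kcal/mol.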